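Which bonds have to be made and which have to be broken to get across `CC(=O)[C:9]([CH:2]=[CH2:7])=[CH2:3].C[N:6]=[O:1]>>CC(=O)[C:9]1=[CH:2][CH2:7][N:6](C)[O:1][CH2:3]1`?

Two bonds have to be made: C7-N6 forms and C3-O1 forms. On the other count, C7-C2 drops to a single bond, C9-C3 drops to a single bond, and N6-O1 drops to a single bond.

The step drawn here, read from left to right, is a hetero-Diels-Alder reaction of a diene with a heterodienophile.

Let us take the molecules one at a time. On the left stands the diene `[CH2:7]=[CH:2][C:9](=[CH2:3])C(C)=O`, a chain of four carbons running C3, C9, C2, C7. C3 and C7 are its two methylene ends, C2 bears one hydrogen, and C9 carries an acetyl group. The second molecule is the heterodienophile `C[N:6]=[O:1]`, whose double bond joins N6 to O1. N6 bears a methyl group, and O1 bears nothing further.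

The right side holds one molecule, `CC(=O)[C:9]1=[CH:2][CH2:7][N:6](C)[O:1][CH2:3]1`, a six-membered ring whose atoms run C9, C2, C7, N6, O1, C3. N6 and O1 are neighbours in that ring, and each new bond ties one of them to a former methylene end: N6 to C7, O1 to C3. N6 has three single bonds, to O1, to C7 and to its methyl group. C2-C9 rises to a double bond, the one double bond of the ring, and the acetyl group stands on its C9 end.

The comparison is of electronic energies in the gas phase; both levels are run on one set of geometries, from B3LYP-D3(BJ)/def2-SVP; reaction energies are differences between the separate, relaxed molecules of the two sides.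

At B3LYP-D3(BJ)/def2-SVP this step's reaction energy is -41.6 kcal/mol; at B3LYP-D3(BJ)/def2-TZVP it is -34.9 kcal/mol: the reaction energy shifts by +6.7 kcal/mol.

Among the 648 steps counted for this class, the same change of level shifts the reaction energy by +6.6 kcal/mol in the median, by +4.2 kcal/mol to +7.8 kcal/mol in eight of ten; this step, one of those counted, lies inside that span.

Given a further step of the class, the estimate of the reaction energy at B3LYP-D3(BJ)/def2-TZVP is the value at B3LYP-D3(BJ)/def2-SVP plus 6.6 kcal/mol, usually to within 2.4 kcal/mol, as far as that span reaches from the median; it is the shift's spread that the margin measures: how near either level comes to the true value is another matter.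

Worked on this step, -41.6 kcal/mol plus 6.6 kcal/mol makes -35.0 kcal/mol; the calculation at B3LYP-D3(BJ)/def2-TZVP has -34.9 kcal/mol; the difference, 0.1 kcal/mol, is inside the margin.

How often such an estimate holds was counted on some computed cases of the class; for further cases it may hold less often.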